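`CO[B:6](OC)[C@H:1]1[CH:2]=[CH:5][CH:9]=[C:4]1c1cccnc1>>CO[B:6](OC)[C@@:4]1(c2cccnc2)[CH:1]=[CH:2][CH:5]=[CH:9]1`

`CO[B:6](OC)[C@H:1]1[CH:2]=[CH:5][CH:9]=[C:4]1c1ccncc1>>CO[B:6](OC)[C@@:4]1(c2ccncc2)[CH:1]=[CH:2][CH:5]=[CH:9]1`

The two reactions drawn here belong to one class: read from left to right, each is a [1,5]-sigmatropic shift of a boryl group around a cyclopentadiene ring.

Same in both the 3-pyridyl member and the 4-pyridyl member: the reactant is a cyclopentadiene with a dimethoxyboryl group and a pyridyl group on neighbouring ring carbons. The cyclopentadiene ring is five-membered and all carbon. Boron B6 carries two methoxy groups and sits on C1, the saturated ring carbon, which also bears a hydrogen. C4 is the ring neighbour of C1. B6-C4 forms and B6-C1 breaks, in the same step. In the reactant, C5-C2 and C4-C9 are drawn double. On the product side, C5-C2 drops to a single bond and C4-C9 drops to a single bond. C1-C2 rises to a double bond and C9-C5 rises to a double bond.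

The one group changed from member to member is the pyridyl group, and it sits directly on C4, the atom that gains the bond to boron. In the 3-pyridyl member, one ring carbon stands between the nitrogen and the carbon attached to C4. In the 4-pyridyl member, the attached carbon lies straight across the six-membered ring from the nitrogen. Each product is a cyclopentadiene whose saturated ring carbon is C4, carrying both the dimethoxyboryl group and the pyridyl group, while C1 keeps its hydrogen as a doubly bonded ring carbon.

Both members' barriers are counted from the reactant at its lowest located minimum; the geometries come from B3LYP-D3(BJ)/def2-SVP for both levels; all barriers here are electronic energies in the gas phase; two barriers that lie 1.0 kcal/mol or less apart count as too close to call.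

At B3LYP-D3(BJ)/def2-SVP one finds a barrier of 19.6 kcal/mol for the 3-pyridyl member and of 21.9 kcal/mol for the 4-pyridyl member; between the two lies a gap of 2.3 kcal/mol, the 3-pyridyl member being the lower.

At ωB97M-V/def2-TZVP, the 3-pyridyl member has a barrier of 18.4 kcal/mol and the 4-pyridyl member one of 20.2 kcal/mol, a gap of 1.8 kcal/mol with the 3-pyridyl member as the lower.

Going from B3LYP-D3(BJ)/def2-SVP to ωB97M-V/def2-TZVP, the barrier of the 3-pyridyl member moves by -1.2 kcal/mol, that of the 4-pyridyl member by -1.7 kcal/mol; taken as the 4-pyridyl member's barrier less the 3-pyridyl member's, the gap is +2.3 kcal/mol at B3LYP-D3(BJ)/def2-SVP and +1.8 kcal/mol at ωB97M-V/def2-TZVP, a move of 0.5 kcal/mol.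

Over 71 counted pairs, made of 53 reactions of this class, a barrier's move has a median size of 0.6 kcal/mol, a gap's move one of 0.6 kcal/mol, and eight of ten gaps move by no more than 0.9 kcal/mol; the order that is called at B3LYP-D3(BJ)/def2-SVP, in 45 pairs, stands at ωB97M-V/def2-TZVP in 31, is turned round in none and is too close to call in 14; the count takes in this pair too.

Where a further pair of the class comes in, what the gap is at B3LYP-D3(BJ)/def2-SVP serves as the estimate at ωB97M-V/def2-TZVP, and eight of ten stay within 0.9 kcal/mol of that; the barriers themselves move no further in this class: 0.6 kcal/mol in the median against 0.6 kcal/mol; what is counted is what the change of level does to a pair's gap, not the error of either level.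

This pair's gap moves by 0.5 kcal/mol, within the allowance of 0.9 kcal/mol; and the order stands: the lower barrier is the 3-pyridyl member's at B3LYP-D3(BJ)/def2-SVP and at ωB97M-V/def2-TZVP.

How often such an estimate holds was counted on some computed cases of the class; for further cases it may hold less often.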